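The step as drawn is `c1ccc(cc1N)-c1c2nc(c(Br)n2[c:6](nn1)[O-:5])Br.C[CH2:4][Br:1]>>[O:5]([c:6]1nnc(c2nc(Br)c(Br)n21)-c1cccc(c1)N)[CH2:4]C.[Br-:1]`. In the substrate, O5 carries the formal negative charge and sits on C6, a ring carbon bonded to two ring nitrogens, one of which is shared by the two fused rings. In the bromoethane, C4 bears a methyl group and Br1. On the right, O5 is bonded to C4, and Br1 stands alone as bromide.

As drawn, the step is a halide displacement at carbon by an aryloxide. The new bond is O5-C4, and the bond lost is C4-Br1.

How high is the saddle point between these two sides? Does its barrier stay one number when the kind of energy changes, or when the count begins somewhere else?

Throughout, gas-phase electronic energy is meant, measured from the separate molecules, where nothing else is named. The structures and energies were obtained with a neural network potential named OrbMol v2. This step faces a 12.6 kcal/mol barrier, in electronic energy, above the isolated molecules. One starting conformer stands behind the barrier.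

What becomes of that number once the vibrations enter the energy? In the treatment of low modes after Grimme, each vibration's entropy lies between that of a harmonic oscillator and that of a free rotor, nearer the rotor the softer the vibration, while zero-point energy and enthalpy stay harmonic. The barrier measured from the separated molecules grows by 12.8 kcal/mol when free energy (298 K and 1 atm, low modes after Grimme) replaces electronic energy. The step then faces a 25.4 kcal/mol barrier, in free energy, above the separate molecules.

From where is the barrier counted? Two molecules enter on the left, so a count can begin with them apart or with them held as a pair. From the partners' complex the electronic barrier is 10.3 kcal/mol higher than from the separated molecules. The figure on that second count is a 22.9 kcal/mol barrier, in electronic energy, above the two partners' complex. The same saddle point also carries a 23.8 kcal/mol barrier, in free energy, above the complex of both partners. The potential aims to copy ωB97M-V with def2-TZVPD.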